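Question: for the fragmentation `N[C@@H:8]([OH:5])[CH2:9][CH:4]=O>>N[CH:8]=[CH2:9].O=[CH:4][OH:5]`, how high is the barrier, and how much does the number move when the level of theory is changed while the structures are kept?

Answer. The reactant `N[C@@H:8]([OH:5])[CH2:9][CH:4]=O` is a chain. C8 bears an amino group, the hydroxyl oxygen O5 and one hydrogen. Its neighbour C9 is a methylene carbon, and C9 is joined in turn to C4, the carbon of the aldehyde group. The products are `N[CH:8]=[CH2:9]`, which keeps the amino group on C8, and `O=[CH:4][OH:5]`, in which C4 holds both its carbonyl oxygen and O5. Reading one side against the other gives the bond changes. The hydroxyl group leaves C8, so C8-O5 breaks. It arrives at the aldehyde carbon, so C4-O5 forms. The chain is cut where C9-C4 breaks. What remains between the two carbon atoms of the amine fragment, C8-C9, rises to a double bond. The four atoms C4, O5, C8 and C9 are the reacting atoms, and at the saddle point they form a ring of four atoms.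

The saddle point and the minima on both sides of it were optimised at B3LYP-D3(BJ)/def2-SVP; the other levels are single points on these structures. A convention comes before any energy: unless something else is named, an energy here is an electronic energy at B3LYP-D3(BJ)/def2-SVP in the gas phase, and a barrier is counted from the minimum at the reactant end of the path.

How high is the climb at the level of the geometries, and where does the path end? The calculation gives a barrier of 43.3 kcal/mol in electronic energy above the minimum at the reactant end of the path at B3LYP-D3(BJ)/def2-SVP in the gas phase. For the whole step it gives a -10.8 kcal/mol reaction energy in electronic energy between the minima at the two ends of the path at B3LYP-D3(BJ)/def2-SVP in the gas phase.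

What is left when the dispersion term is taken away? The calculation then gives a barrier of 43.5 kcal/mol in electronic energy above the minimum at the reactant end of the path at B3LYP/def2-SVP//B3LYP-D3(BJ)/def2-SVP in the gas phase. In the calculation, at B3LYP-D3(BJ)/def2-SVP, in electronic energy, the D3(BJ) dispersion term moves the barrier, counted from the minimum at the reactant end of the path, by 0.2 kcal/mol, which counts as about the same. The end of the path comes out with a -11.3 kcal/mol reaction energy in electronic energy between the minima at the two ends of the path at B3LYP/def2-SVP//B3LYP-D3(BJ)/def2-SVP in the gas phase.

What does the third level give on the same structures? The calculation gives a barrier of 48.8 kcal/mol in electronic energy above the minimum at the reactant end of the path at M06-2X/def2-TZVP//B3LYP-D3(BJ)/def2-SVP in the gas phase. The step as a whole has a -5.9 kcal/mol reaction energy in electronic energy between the minima at the two ends of the path at M06-2X/def2-TZVP//B3LYP-D3(BJ)/def2-SVP in the gas phase. As for the shift against the level of the geometries, going from B3LYP-D3(BJ)/def2-SVP to M06-2X/def2-TZVP//B3LYP-D3(BJ)/def2-SVP, in electronic energy in the gas phase, raises the barrier, counted from the minimum at the reactant end of the path, by 5.5 kcal/mol.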